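`C[Si](C)(C)C/[CH:7]=[CH:8]/[CH2:4][N:3]=[N+:2]=[N-:6]`

Take the two bonds in this step, N6-C7 to be made and N3-C4 to be broken, and read them off the reaction as drawn: `C[Si](C)(C)C/[CH:7]=[CH:8]/[CH2:4][N:3]=[N+:2]=[N-:6]>>C[Si](C)(C)C[C@@H:7]([CH:8]=[CH2:4])[N:6]=[N+:2]=[N-:3]`. As drawn, from left to right, this step is a [3,3]-sigmatropic shift of an allylic azide (Winstein rearrangement).

What is the reactant? It is an open-chain azide: C4 is a methylene carbon bonded to N3 of the azide group and to C8, and C8 is joined to C7 by the double bond of the chain. What sits at the alkene carbons? C8 bears one hydrogen; C7 bears one hydrogen and a methylene group that carries the trimethylsilyl group. Which nitrogen is N6? It is the terminal one, bonded only to N2, and it carries the formal negative charge, while N2 carries the formal positive charge. And the chain's double bond? C8-C7 drops to a single bond, and C4-C8 rises to a double bond. What is new in the product? C7 is a stereocentre bearing the azide through N6, with a vinyl group ending in C4, and the formal negative charge stands on N3.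

In this class one molecule passes through the saddle point; its barriers here are measured from the reactant at its lowest located minimum, at B3LYP-D3(BJ)/def2-SVP, gas phase, on that level's own geometries and harmonic frequencies. No vibration is ever at rest; what all of them keep at absolute zero is the zero-point energy, and its change enters the barrier. -1.3 kcal/mol: that is the correction of this step, whose barrier is 24.5 kcal/mol in electronic energy and 23.2 kcal/mol with zero-point energy. Counted over 71 of the class's steps, the correction has a median of -1.4 kcal/mol; the middle four fifths reach from -1.6 kcal/mol to -1.1 kcal/mol; the step told here lies inside that range. To estimate a further step of this class, take 1.4 kcal/mol off its electronic barrier and expect to be within 0.3 kcal/mol, as for at least four in five counted steps. The rule's answer for this step is 23.1 kcal/mol, the calculated barrier 23.2 kcal/mol; they part by 0.1 kcal/mol: inside the margin.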